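The forecaster had the two drawn reactants, the drawn product, the list of bonds that change, and the level and medium of the calculation. It had no energy, no length and no bond order. The reactants are `O[CH:6]=[CH2:5]` and `N#C[C:8]1([CH3:7])O[CH2:4]1`, and the single product is `N#C[C:8](O[CH2:4][CH:6](O)[CH3:5])=[CH2:7]`.

Reading the drawings is simple enough. In the second reactant C8 belongs to a three-membered ring with an oxygen and C4, and it also bears a cyano group and the methyl carbon C7, which holds H7. In the other reactant C6 bears a hydroxyl group and is doubly bonded to C5. Set beside the product, the drawings show two bonds that break and two bonds that form. C4-C8 breaks and C7-H7 breaks. C6-C4 forms and C5-H7 forms. C8-C7 rises to a double bond and C6-C5 drops to a single bond. The six reacting atoms form a ring of six at the transition state.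

The forecaster reasoned that the small ring would make C4-C8 cheap to stretch. It thought that the cyano group and the ring oxygen would help C8 as its new double bond to C7 appears. It reasoned that the hydroxyl group would make C6 a good partner for C4. Against that, the forecaster argued that giving up a carbon-carbon bond and a carbon-hydrogen bond in one event should be costly, and that H7 would have no help beyond the neighbouring cyano group. It expected this cost to be softened by the opening of the ring and by the energy released in the reaction. For the geometry it expected C4-C8 to be stretched to about the middle of its breaking, and it expected C7-H7 to be lengthened but not lost. The transition state as a whole should therefore be central, in the forecaster's view.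

Now the geometry of the calculation. The saddle point shows 1.21 Å for C5-H7 and 2.38 Å for C6-C4 and 1.66 Å for C7-H7 and 1.77 Å for C4-C8 at the transition state. To turn lengths into shares of change a definition is needed: by bond order is meant the Wiberg bond order in the IAO basis, by charge the IAO charge, at B3LYP-D3(BJ)/def2-SVP on the data set's geometries. On the hydrogen that changes hands: C7-H7 stands at 73% of its change in bond order at the transition state, and C5-H7 stands at 70% of its change in bond order. For the two carbon-carbon bonds: C4-C8 stands at 42% of its change in bond order, and C6-C4 stands at 32% of its change in bond order. Comparing the hydrogen transfer with the ring opening: at the transition state, C4-C8 is less advanced than C7-H7. Over the whole set, the four forming and breaking bonds have made 55% of their change in bond order on average at the transition state. The two bonds that change their order show C8-C7 with a bond order of 1.33 and C6-C5 with a bond order of 1.24. The calculation also gives a synchronicity of 0.79 at the transition state.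

Next comes the question of how high the saddle point stands. A word on conventions: energies are given in electronic energy at B3LYP-D3/TZVP in the gas phase, unless something else is named, and a barrier is counted from the separate reactants, each as the data set optimised it on its own. Bond orders and charges are ours, at B3LYP-D3(BJ)/def2-SVP on the geometries of the RGD1 data set; the energies are that set's own, at B3LYP-D3/TZVP; the set assigned the saddle point to this reaction with a trained classifier, and it reports no path followed from it at a DFT level. The calculation gives a 58.7 kcal/mol barrier in electronic energy at B3LYP-D3/TZVP in the gas phase (above the separate reactants, each as the data set optimised it on its own). For the two sides it gives a reaction energy in electronic energy at B3LYP-D3/TZVP in the gas phase (between the molecules of the two sides, each as the data set optimised it on its own) that comes to -29.0 kcal/mol. For the way back it gives a reverse barrier of 87.7 kcal/mol in electronic energy at B3LYP-D3/TZVP in the gas phase (above the product as the data set optimised it on its own).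

That leaves the four items to be checked one by one. On the height of the saddle point: the blind forecast of 39.0 kcal/mol for the barrier in electronic energy at B3LYP-D3/TZVP in the gas phase (above the separate reactants, each as the data set optimised it on its own) was 19.7 kcal/mol too low. On the methyl carbon-hydrogen bond: the blind forecast of 1.35 Å for C7-H7 at the transition state was 0.31 Å too short. On the ring bond: the forecast of 2.05 Å for C4-C8 was 0.28 Å too long. On the position of the saddle point: the blind forecast that the transition state would be central holds: the transition state is central. A second calculation, at the more reliable ωB97M-V/def2-TZVP//B3LYP-D3(BJ)/def2-SVP and with each molecule at its lowest located minimum, gives this step a forward barrier of 66.6 kcal/mol.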